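`C[C:6]([CH:2]=[CH2:5])=[CH2:1].O=C[CH:8]=[CH2:7]>>C[C:6]1=[CH:2][CH2:5][C@@H:8](C=O)[CH2:7][CH2:1]1`

`CS(=O)(=O)[C:6]([CH:2]=[CH2:5])=[CH2:1].O=C[CH:8]=[CH2:7]>>CS(=O)(=O)[C:6]1=[CH:2][CH2:5][C@@H:8](C=O)[CH2:7][CH2:1]1`

The two reactions shown share their class: either one, taken from left to right as drawn, is a Diels-Alder reaction.

The methyl member and the methylsulfonyl member have the same partner on the left-hand side: propenal, with its carbon-carbon double bond C8-C7 and a formyl group on C8. The other partner, in each case, is a chain of four carbons, C1, C6, C2 and C5, with the double bonds C6-C1 and C5-C2. In the methyl member this chain carries a methyl group on C6; in the methylsulfonyl member it carries a methylsulfonyl group on C6, joined through its sulfur atom. On the right-hand side of each reaction stands one molecule, with a six-membered ring of C1, C6, C2, C5, C8 and C7. That molecule has two new bonds that the left-hand side lacks: C5-C8 and C1-C7. The three carbon-carbon double bonds of the left-hand side are gone: C6-C1, C5-C2 and C8-C7 each drops to a single bond. C2-C6 rises to a double bond, the one double bond in the ring. The changed group stands on C6 on both sides: on an atom whose bonds change, and next to C1, one end of the new bond C1-C7.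

Both reaction energies are defined alike: the difference between the separate, relaxed molecules of the two sides, with the left-hand side subtracted; the same structures, those optimised at B3LYP-D3(BJ)/def2-SVP, are used at both levels; only the level changes; the reaction energies stay electronic and in the gas phase; two reaction energies within 1.0 kcal/mol of each other are too close to call; otherwise the more negative one is named as the lower.

The methyl member has a reaction energy of -45.2 kcal/mol at B3LYP-D3(BJ)/def2-SVP, the methylsulfonyl member one of -48.7 kcal/mol; the methylsulfonyl member's reaction energy is the lower of the two, by 3.5 kcal/mol.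

For the reaction energy at B3LYP-D3(BJ)/def2-TZVP the calculation returns -36.9 kcal/mol for the methyl member and -41.0 kcal/mol for the methylsulfonyl member: the methylsulfonyl member is lower in reaction energy by 4.1 kcal/mol.

Run the methylsulfonyl member's reaction forwards and the methyl member's backwards, on paper: the energy of that exchange is the methylsulfonyl member's reaction energy less the methyl member's.

On going from B3LYP-D3(BJ)/def2-SVP to B3LYP-D3(BJ)/def2-TZVP the reaction energy of the methyl member shifts by +8.3 kcal/mol, the one of the methylsulfonyl member by +7.7 kcal/mol; the difference reads -3.5 kcal/mol at B3LYP-D3(BJ)/def2-SVP and -4.1 kcal/mol at B3LYP-D3(BJ)/def2-TZVP and so changes by 0.6 kcal/mol.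

Within the class (3,580 counted pairs from 3,825 reactions), a reaction energy shifts by 7.7 kcal/mol in the median, a difference by 0.4 kcal/mol (sizes only); eight in ten differences change by 0.9 kcal/mol at most; of 2,304 pairs with a lower member at B3LYP-D3(BJ)/def2-SVP, that member is still the lower at B3LYP-D3(BJ)/def2-TZVP in 2,049, the other one in 27, and the call is too close in 228; this pair was itself counted.

On a further pair from this class, no correction is applied: the difference at B3LYP-D3(BJ)/def2-SVP is taken over at B3LYP-D3(BJ)/def2-TZVP, and eight times out of ten that misses by 0.9 kcal/mol or less; the lower member stays the lower in 2,049 of 2,304 pairs that can be ranked; the 0.4 kcal/mol of a difference compares with 7.7 kcal/mol for a reaction energy on its own: at least double; the counts compare one setting with the other and give no verdict on either level.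

For this pair the rule is off by 0.6 kcal/mol, a miss within the 0.9 kcal/mol that covers eight pairs in ten; the methylsulfonyl member stays the lower member, at B3LYP-D3(BJ)/def2-SVP and at B3LYP-D3(BJ)/def2-TZVP.

How often such an estimate holds was counted on some computed cases of the class; for further cases it may hold less often.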